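What happens in this step: `[O:9]=[CH2:1].C[CH2:2][C:6](C)(CN)[CH3:5]>>C[C:6](CN)=[CH2:5].C[CH2:2][CH2:1][OH:9]`?

Let us start from the drawn structures and take it slowly. C6 is a quaternary carbon. It bears a methyl group, an aminomethyl group, the methyl carbon C5 and an ethyl group attached through its methylene carbon C2. C5 is the carbon that holds H5. On the other partner, formaldehyde, C1 is the carbonyl carbon and O9 is its oxygen.

Now compare the two sides of the reaction. C1-C2 forms and O9-H5 forms, while C2-C6 breaks and H5-C5 breaks. C6-C5 rises to a double bond and C1-O9 drops to a single bond. The reacting atoms O9, C1, C2, C6, C5 and H5 make up a ring of six atoms at the transition state.

The forecaster reasoned from the structures alone that this should be a group transfer of the ene type, with a saturated carbon-carbon bond in place of an alkene. The whole event would run in one concerted stage through one saddle point. The forecaster reasoned that the step should be costly, since an unactivated carbon-carbon bond and an unactivated carbon-hydrogen bond would both have to break. The forecaster reasoned that products and reactants should roughly balance in energy, so the transition state should lie near the middle of the path. The forecaster reasoned that H5 could move only once the shift of the alkyl group had built up electron richness on O9, so C1-C2 should change before H5-C5.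

Now let us walk along the path, and two conventions come along with us. Energies are given in electronic energy at B3LYP-D3(BJ)/def2-SVP in the gas phase, unless something else is named, and a barrier is counted from the complex of the two partners. By bond order is meant the Wiberg bond order in the IAO basis.

Keep your eye on C1-C2 and C2-C6: 4% into the stretch of the path in which the bonds change, the electronic energy at B3LYP-D3(BJ)/def2-SVP in the gas phase stands at 49.9 kcal/mol above the complex of the two partners; C1-C2 is 2.51 Å long (bond order 0.05), O9-H5 is 1.97 Å long (0.02), C2-C6 is 1.99 Å long (0.87), H5-C5 is 1.09 Å long (0.93).

Where does the transition state lie? The transition state lies at 60% of the stretch of the path in which the bonds change. The blind forecast that the transition state would be central does not hold: judged by how far the bond changes have come at the transition state, 38% on average (under 40% early, over 60% late), the transition state is early; the per cent of the stretch says where it lies on the way, which is another measure.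

Next comes the height of that saddle point. The better basis set is one thing to look at here: the saddle point has a 94.7 kcal/mol barrier in electronic energy above the complex of the two partners at ωB97M-V/def2-TZVP//B3LYP-D3(BJ)/def2-SVP in the gas phase. Along the path itself the calculation finds an 85.4 kcal/mol barrier in electronic energy above the complex of the two partners at B3LYP-D3(BJ)/def2-SVP in the gas phase. The blind forecast of 65.0 kcal/mol for the barrier in electronic energy above the complex of the two partners at B3LYP-D3(BJ)/def2-SVP in the gas phase came out 20.4 kcal/mol too low.

Do the bonds change together or one after the other? Along the path H5-C5 lags behind C2-C6. For the two bonds in that statement, C2-C6 reaches half of its change at 49% of the stretch of the path in which the bonds change, and H5-C5 reaches half of its change at 76% of that stretch. As for the sequence, the blind forecast that C1-C2 would change before H5-C5 along the path stays open: the calculation does not settle it. The forecast that the path would run in one stage holds: along the path the bonds change in one stage.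

Turn now to O9-H5 and H5-C5, the two bonds at the hydrogen. 98% into the stretch of the path in which the bonds change, the electronic energy at B3LYP-D3(BJ)/def2-SVP in the gas phase stands at 36.0 kcal/mol above the complex of the two partners; C1-C2 is 1.73 Å long (bond order 0.96), O9-H5 is 0.98 Å long (0.76), C2-C6 is 2.74 Å long (0.02), H5-C5 is 1.73 Å long (0.09).

The point at 98% of that stretch is not the path's end: its energy stands 33.8 kcal/mol above the minimum at the product end of the path. The step has a 2.2 kcal/mol reaction energy in electronic energy between the minima at the two ends of the path at B3LYP-D3(BJ)/def2-SVP in the gas phase.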